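Question: for the addition of `C/N=C\N` to `C=C=NC`, how high is the barrier, and how does the number move when the same stationary points are evaluated at other levels of theory?

Start with the drawn structures. In `C[N:9]=[C:3]=[CH2:7]` the carbon C3 stands in the middle of a cumulated chain: it is doubly bonded to the methylene carbon C7 on one side and to N9, which bears a methyl group, on the other. In `C/[N:8]=C\N` the nitrogen N8 bears a methyl group and is doubly bonded to a carbon that carries an amino group. The product `C/[N:9]=[C:3](/[N+:8](C)=C/N)[CH2-:7]` has one bond that neither reactant has: N8-C3 forms. As drawn, N8 then carries a formal positive charge and C7 a formal negative one, and C7-C3 drops to a single bond. Nothing is lost from either molecule, so this step is a plain addition of two molecules to one.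

Two things are open. What does the climb to the saddle point cost? By how much does that cost change at each other level?

A convention comes before any energy: unless something else is named, an energy here is an electronic energy at B3LYP-D3(BJ)/def2-SVP in the gas phase, and a barrier is counted from the separated molecules. The stationary points were optimised at B3LYP-D3(BJ)/def2-SVP, and the other levels are single points on those structures. For the barriers, the calculation gives the following result: with the saddle point and the minima on both sides kept as optimised at B3LYP-D3(BJ)/def2-SVP, the barrier in electronic energy above the separated molecules in the gas phase comes to 8.7 kcal/mol at B3LYP-D3(BJ)/def2-SVP, 14.2 kcal/mol at M06-2X/def2-TZVP and 13.9 kcal/mol at ωB97M-V/def2-TZVP.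

Now the shifts against the level of the optimisation, in the same order of levels. According to the calculation, going from B3LYP-D3(BJ)/def2-SVP to M06-2X/def2-TZVP//B3LYP-D3(BJ)/def2-SVP, in electronic energy in the gas phase, raises the barrier, counted from the separated molecules, by 5.5 kcal/mol. Likewise, going from B3LYP-D3(BJ)/def2-SVP to ωB97M-V/def2-TZVP//B3LYP-D3(BJ)/def2-SVP, in electronic energy in the gas phase, raises the barrier, counted from the separated molecules, by 5.2 kcal/mol.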